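The question is which bonds change between which labelled atoms in the step `C[C:7](=O)[N:5](C)/[CH:6]=[N:4]/c1cccc([N+](=O)[O-])c1>>C[C:7](=O)[N:4](c1cccc([N+](=O)[O-])c1)/[CH:6]=[N:5]/C`, what sits at its reacting atoms, and what barrier the calculation assigns to it.

The step drawn here, read from left to right, is a 1,3-shift of an acyl group between the two nitrogens of an amidine.

As drawn, the reactant carries an acetyl group on N5: its carbonyl carbon C7 bears a methyl group and a doubly bonded oxygen, and its remaining bond goes to N5. N5 has three carbon neighbours, namely C7, C6 and the carbon of a methyl group, and it bears no hydrogen. C6 is the central carbon of the amidine: it bears one hydrogen, a single bond to N5 and a double bond to N4. N4 has two neighbours in the reactant, C6 and a six-membered aromatic ring of the phenyl type. That ring carries a nitro group meta to N4. The ring and its nitro group stand outside the reacting atoms, which form the open chain C7, N5, C6, N4.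

Four bonds change between the two sides. The new bond C7-N4 forms and C7-N5 breaks, so the acetyl group leaves N5 for N4. N5-C6 rises to a double bond, and C6-N4 drops to a single bond. The drawn structures show both of these changes of order. Reactant and product hold the same atoms, so the step is an isomerisation of a single molecule. In the product, N4 bears the acetyl group, the phenyl ring and C6, while N5 bears its methyl group and the double bond to C6.

On geometries from B3LYP-D3(BJ)/def2-SVP throughout: electronic energies in the gas phase, with barriers from the reactant at its lowest located minimum.

39.0 kcal/mol at B3LYP-D3(BJ)/def2-SVP, 41.0 kcal/mol at ωB97M-V/def2-TZVP: this step's barrier moves by +2.0 kcal/mol between the two.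

For that change the class's median is +1.4 kcal/mol over 49 steps computed alike; eight of ten lie between +0.8 kcal/mol and +2.0 kcal/mol; this step lies at the upper edge of that span.

For a next step of this class computed alike: add the class's median to the barrier at B3LYP-D3(BJ)/def2-SVP and allow for 0.6 kcal/mol: in eight of ten or more of these steps the sum lay that near the barrier at ωB97M-V/def2-TZVP.

For this step too the sum came within the allowance: 40.4 kcal/mol, 0.6 kcal/mol from its barrier at ωB97M-V/def2-TZVP; without the median added the miss is 2.0 kcal/mol; this step is one of the 49 steps counted.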